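Start from the drawing: `Br[C:6]([CH:4]=[CH2:1])=[CH2:8].CC(C)OC[CH:5]=[O:9]>>CC(C)OC[C@H:5]1[CH2:8][C:6](Br)=[CH:4][CH2:1][O:9]1`. A bromine atom sits on C6, the neighbour of C8, and C8 is one end of the diene; the other end is C1, which carries only hydrogens. C5, the carbonyl carbon, carries a hydrogen and a methylene group, and that methylene group leads through an ether oxygen to an isopropyl group. O9 is the carbonyl oxygen.

Which bonds change? C8-C5 forms and C1-O9 forms. C5-O9 drops to a single bond, C8-C6 and C4-C1 drop to single bonds, and C6-C4 rises to a double bond. The product holds a ring of six atoms, with the bromine still on C6.

The step drawn here, read from left to right, is a hetero-Diels-Alder reaction of a diene with a heterodienophile.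

How high is the barrier of this step, and is there one number for it? What becomes of that number when the kind of energy changes, and what when the level changes?

Energies are given in electronic energy at ωB97M-V/def2-TZVP//B3LYP-D3(BJ)/def2-SVP in the gas phase and a barrier is counted from the separated molecules, unless something else is named. On that footing the calculation finds a barrier that comes to 24.2 kcal/mol above the separated molecules, in electronic energy at ωB97M-V/def2-TZVP//B3LYP-D3(BJ)/def2-SVP in the gas phase.

What does the zero-point energy do to that number? The step shows a barrier that comes to 26.3 kcal/mol above the separated molecules, in electronic energy with zero-point energy at ωB97M-V/def2-TZVP//B3LYP-D3(BJ)/def2-SVP in the gas phase.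

And the enthalpy? The enthalpy of activation is the enthalpy of the saddle point minus the enthalpy of the separated molecules. For this step the calculation reports a barrier that comes to 25.5 kcal/mol above the separated molecules, in enthalpy at ωB97M-V/def2-TZVP//B3LYP-D3(BJ)/def2-SVP in the gas phase.

Free energy comes next, and it has several forms: what is the value in each? The harmonic treatment leads to a barrier that comes to 39.2 kcal/mol above the separated molecules, in free energy (harmonic, 1 atm) at ωB97M-V/def2-TZVP//B3LYP-D3(BJ)/def2-SVP in the gas phase. Treating the low modes differently brings a barrier that comes to 40.4 kcal/mol above the separated molecules, in free energy (low modes after Grimme, 1 atm) at ωB97M-V/def2-TZVP//B3LYP-D3(BJ)/def2-SVP in the gas phase. Changing the standard state of the harmonic treatment brings a barrier that comes to 37.4 kcal/mol above the separated molecules, in free energy (harmonic, 1 M) at ωB97M-V/def2-TZVP//B3LYP-D3(BJ)/def2-SVP in the gas phase. With both changes in place, the step stands at a barrier that comes to 38.5 kcal/mol above the separated molecules, in free energy (low modes after Grimme, 1 M) at ωB97M-V/def2-TZVP//B3LYP-D3(BJ)/def2-SVP in the gas phase. Going from electronic energy to free energy (low modes after Grimme, 1 M) at B3LYP-D3(BJ)/def2-SVP in the gas phase raises the barrier, counted from the separated molecules, by 14.3 kcal/mol.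

What happens to the barrier when only the level changes? Keeping the structures of the saddle point and of the minima on both sides as B3LYP-D3(BJ)/def2-SVP gave them, the barrier in electronic energy above the separated molecules in the gas phase is 18.2 kcal/mol at B3LYP-D3(BJ)/def2-SVP, 17.5 kcal/mol at B3LYP-D3(BJ)/6-31G(d), 24.5 kcal/mol at M06-2X/def2-TZVP and 24.2 kcal/mol at ωB97M-V/def2-TZVP.

How do two of these levels stand against the level of the geometry? With B3LYP-D3(BJ)/def2-SVP as the reference, B3LYP-D3(BJ)/6-31G(d)//B3LYP-D3(BJ)/def2-SVP moves the barrier, counted from the separated molecules, by no more than 0.7 kcal/mol, in electronic energy in the gas phase: the two values count as about the same. With B3LYP-D3(BJ)/def2-SVP as the reference, M06-2X/def2-TZVP//B3LYP-D3(BJ)/def2-SVP gives a barrier, counted from the separated molecules, that is 6.3 kcal/mol higher, in electronic energy in the gas phase.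

Where does the step lead? The step shows a -25.2 kcal/mol reaction energy between the minima at the two ends of the path, in electronic energy at B3LYP-D3(BJ)/def2-SVP in the gas phase. The step has a -27.1 kcal/mol reaction energy between the minima at the two ends of the path, in electronic energy at ωB97M-V/def2-TZVP//B3LYP-D3(BJ)/def2-SVP in the gas phase. The transition state computed for this step is the exo one.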